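`C[N:8]1[CH2:7][C:6](C)=[C:9]1N`

In step 1 C7-N8 breaks. That is my opening move, and I want to see what it leaves behind. The starting molecule is `CC1=C(N)N(C)C1`, and with labels it reads `C[N:8]1[CH2:7][C:6]([CH3:2])=[C:9]1N`. I trace the ring. It has four atoms: N8, C7, C6 and C9. N8 carries a methyl group outside the ring. C6 carries the methyl carbon C2. C9 carries an amino group. The one double bond of the ring is drawn between C6 and C9. C7 is a methylene, with N8 on one side and C6 on the other.

C7-N8 breaks, and the ring is open. What do the three other ring bonds do? I read the product, `C=C(C)/C(N)=N/C`, with labels `C/[N:8]=[C:9](\N)[C:6](=[CH2:7])[CH3:2]`. C6-C7 rises to a double bond. C9-C6 drops to a single bond. C9-N8 rises to a double bond. C7 is now a terminal methylene end. N8 is an imine nitrogen and keeps its methyl group. C9 keeps its amino group, and C2 is drawn on C6 as a methyl group. No atom is gained or given up between the two sides. The product is one molecule, with no ring. I commit to that reading.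

How high is the saddle point between these two pictures? I need the conventions in place ahead of any number.

A barrier counts from the molecule before its step, optimised on its own; all energies are electronic energies, without zero-point or thermal corrections, at B3LYP-D3/TZVP in the gas phase. Bond orders and charges are ours, at B3LYP-D3(BJ)/def2-SVP on the RGD1 data set's geometries; the energies, at B3LYP-D3/TZVP, are the set's own; it tied each saddle point to its reaction by a trained classifier and reports no path followed from any of them at a DFT level. The data set lists step 1 in the opposite direction: there the side told here as the reactant is listed as the product, and the barrier told here is counted from the data set's own energies of the saddle point and of that side.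

For the ring opening the calculation returns a barrier of 25.3 kcal/mol for step 1. Its two sides differ by a reaction energy of -25.0 kcal/mol for step 1.

How far has each bond come at that saddle point? The charges are IAO charges and the bond orders are of Wiberg's kind, in the IAO basis, at B3LYP-D3(BJ)/def2-SVP on the data set's geometries. At the saddle point the reacting atoms form a ring of four atoms: C7, N8, C9, C6. The breaking bond shows C7-N8 at 2.01 Å at the saddle point of step 1 and a bond order of 0.59 for C7-N8. The three bonds around it come with a bond order of 1.31 for C6-C7, a bond order of 1.38 for C9-C6 and a bond order of 1.33 for C9-N8. That step is told. I turn to the next one.

Labels run through the whole chain; which of several like atoms carries a label into the next step is our convention and no finding.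

In step 2 C2-N8 forms and C2-C6 breaks. I look again at `C/[N:8]=[C:9](\N)[C:6](=[CH2:7])[CH3:2]`. C2 is the methyl carbon on C6. N8 is two bonds away from C6, with C9 between them. The methyl group is drawn on C6 in the reactant and on N8 in the product. C2-C6 breaks. C2-N8 forms. The product is `C=C=C(N)N(C)C`, with labels `C[N:8]([C:9](N)=[C:6]=[CH2:7])[CH3:2]`. What else can I read off it? N8 has two methyl groups. C9-N8 drops to a single bond. C9-C6 rises to a double bond. C6 has no methyl group in this drawing and carries two double bonds, one to each carbon neighbour. C9 has two nitrogen substituents, the amino group and the dimethylamino group. Again one molecule, and again no ring. I commit to that as well.

What does it cost to shift a methyl carbon from one atom to another two bonds away? The computed answer is a barrier of 96.0 kcal/mol for step 2. This step has a reaction energy of 31.8 kcal/mol for step 2, and with it a reverse barrier of 64.2 kcal/mol for step 2.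

What does this saddle point look like? The reacting atoms form a ring of four atoms: C2, N8, C9, C6. For C2 and its two partners the optimised structure has lengths of 2.04 Å for C2-N8 and 2.29 Å for C2-C6 at the saddle point of step 2. I read a bond order of 0.45 for C2-N8 and a bond order of 0.46 for C2-C6. The two bonds that flank C9 show a bond order of 1.16 for C9-C6 and a bond order of 1.50 for C9-N8.

From the first structure to the last, by the labels: C2-N8 is there at the end and was not at the start; C7-N8 and C2-C6 were there at the start and are not at the end.

Both steps are told. Now this road as a whole.

This chain is our joining of separate entries of the data set: one entry's product is the next entry's reactant, and its energies in the two entries agree within 0.05 kcal/mol. Whether a molecule would take this road is not something that the numbers say.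

With that said, I set the heights side by side. On the open imine in the middle: the way on from the product of step 1, 96.0 kcal/mol to get over step 2's saddle point, is higher than the way back, 50.3 kcal/mol to get over step 1's. For the methyl shift: the saddle point of step 2 lies 71.0 kcal/mol above the starting molecule: the product of step 1 lies 25.0 kcal/mol below the starting molecule, and step 2's barrier of 96.0 kcal/mol comes on top of that. On the two steps: judged by electronic energy, step 2 is the slowest step of this chain: its barrier, 96.0 kcal/mol, is the largest, and it is also the largest rise to any later saddle point. On the closing structure: this chain ends 6.8 kcal/mol above the starting molecule. And the summit: the saddle point of step 2, 71.0 kcal/mol above the starting molecule, is the highest point of this chain.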